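`C=CC[N+:5](=[CH2:1])[O-:4].CC[C:3]#[CH:2]>>C=CC[N:5]1[CH2:1][C:3](CC)=[CH:2][O:4]1`

`C=CC[N+:5](=[CH2:1])[O-:4].C[C:3]#[CH:2]>>C=CC[N:5]1[CH2:1][C:3](C)=[CH:2][O:4]1`

As drawn, from left to right, either reaction is a 1,3-dipolar cycloaddition of a nitrone to an alkyne.

The ethyl member carries an ethyl group on C3 of the alkyne, and the methyl member carries a methyl group on that same atom; nothing else differs between the two drawings. Both members start from one nitrone. Its nitrogen, N5, holds the positive charge and an allyl group, its oxygen, O4, holds the negative charge, and C1 is a methylene end, double-bonded to N5. The alkyne in each member is terminal: C2 carries a hydrogen, C3 carries the alkyl group, and a triple bond joins the two carbons. In both members two bonds form, C1-C3 and O4-C2. No bond breaks outright. C1-N5 drops to a single bond, and C3-C2 drops to a double bond. The changed group stands directly on C3, an atom that takes one of the two new bonds, which puts it right on a reacting carbon. Each product is a neutral five-membered ring of N5, C1, C3, C2 and O4, with the allyl group on N5 and the ethyl or methyl group on C3.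

Every barrier below is an electronic energy at B3LYP-D3(BJ)/def2-SVP; which barrier is the lower is said only for gaps over 1.0 kcal/mol; the energies in both media rest on the geometries optimised in the gas phase; the zero of both barriers is the separated molecules.

In the gas phase the calculation gives 9.4 kcal/mol for the ethyl member and 10.3 kcal/mol for the methyl member; with 0.9 kcal/mol between the two, the barriers are too close to call.

In a conductor-like polarizable continuum model of acetonitrile, the ethyl member has a barrier of 12.7 kcal/mol and the methyl member one of 13.8 kcal/mol; the ethyl member's is the lower by 1.1 kcal/mol.

The barriers move by +3.3 kcal/mol for the ethyl member and by +3.5 kcal/mol for the methyl member between the gas phase and the conductor-like model of acetonitrile; the methyl member's barrier less the ethyl member's makes a gap of +0.9 kcal/mol before the change and of +1.1 kcal/mol after, a move of 0.2 kcal/mol.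

Over 266 counted pairs, made of 274 reactions of this class, the same change of medium moves a barrier by 4.0 kcal/mol in the median and a pair's gap by 0.4 kcal/mol, sizes without sign; eight of ten gaps move by 0.8 kcal/mol or less; where the gap is called in the gas phase, in 183 pairs, the order holds in the conductor-like model of acetonitrile in 162, turns in 1 and is too close to call in 20; this pair is one of those counted.

If a further pair of this class is in question, the gap in the gas phase stands for the gap in the conductor-like model of acetonitrile, give or take 0.8 kcal/mol in eight cases of ten; a single barrier is another matter: its median move, 4.0 kcal/mol, is at least twice the gap's, 0.4 kcal/mol; the 0.8 kcal/mol comes from the spread of the gaps' moves and says nothing of the error of the continuum model.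

This pair's gap moves by 0.2 kcal/mol, within the allowance of 0.8 kcal/mol; the order of the two is too close to call in the gas phase and called in the conductor-like model of acetonitrile, with the ethyl member the lower.

How often such an estimate holds was counted on some computed cases of the class; for further cases it may hold less often.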